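In `C[C:10]1=[C:11](C=O)[C@@H:9]2[O:2][C:8](=O)[C@@:7]1(F)[CH:3]=[CH:6]2>>O=[C:8]=[O:2].C[c:10]1[c:7](F)[cH:3][cH:6][cH:9][c:11]1C=O`, a fluorine atom sits on C7, a bridgehead carbon that also carries the carbonyl carbon C8, and one hydrogen sits on C9, the other bridgehead, which carries O2. The step drawn here, read from left to right, is a retro-Diels-Alder loss of carbon dioxide from the bicyclic adduct of a 2-pyrone and an alkyne. Three bridges of two atoms each join C7 and C9 in the reactant. One is the O2-C8 unit of a cyclic ester. The second is the alkene C3-C6, with C3 bonded to C7, C6 bonded to C9 and a hydrogen on each. The third is the alkene C10-C11, with C10 bonded to C7 and bearing a methyl group, and C11 bonded to C9 and bearing a formyl group. Two molecules stand on the product side: carbon dioxide, built from C8, O2 and the carbonyl oxygen on C8, and a benzene ring running C7, C3, C6, C9, C11, C10, with fluorine, methyl and formyl groups on neighbouring ring carbons. C7-C8 breaks, and C9-O2 breaks. No new bond joins atoms that were apart in the reactant. O2-C8 rises to a double bond, while C7-C3, C7-C10, C6-C9 and C9-C11 gain double-bond character within the benzene ring. C3-C6 and C10-C11, drawn double in the reactant, are drawn as ring bonds of the product. Electronic energies in the gas phase are used throughout; reaction energies are differences between the separate, relaxed molecules of the two sides; both levels are run on one set of geometries, from B3LYP-D3(BJ)/def2-SVP. For this step the calculation gives a reaction energy of -53.1 kcal/mol at B3LYP/def2-SVP and of -47.7 kcal/mol at B3LYP-D3(BJ)/def2-SVP: the reaction energy shifts by +5.4 kcal/mol. Among the 367 steps counted for this class, the median shift is +5.7 kcal/mol, with eight of ten between +5.4 kcal/mol and +6.4 kcal/mol; this step is among those counted and lies at the lower end of that span. For a further step of this class, its reaction energy at B3LYP/def2-SVP plus 5.7 kcal/mol stands for the one at B3LYP-D3(BJ)/def2-SVP, allowing 0.7 kcal/mol (how far the span above reaches from its median); what the margin covers is the shift's spread among the counted steps, not the error of either level. On this step: -53.1 kcal/mol plus 5.7 kcal/mol gives -47.4 kcal/mol, against -47.7 kcal/mol at B3LYP-D3(BJ)/def2-SVP, a gap of 0.3 kcal/mol, inside the margin.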